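Read the labels for the bonds to be made and changed in the reaction as drawn: `COC(=O)[N-:4][N+:5](C)=[CH2:6].CO[CH:9]=[CH2:1]>>COC(=O)[N:4]1[N:5](C)[CH2:6][C@@H:9](OC)[CH2:1]1`. As drawn, from left to right, this step is a 1,3-dipolar cycloaddition of an azomethine imine to an alkene.

The new bonds are C6-C9 and N4-C1. C6-N5 drops to a single bond. C9-C1 drops to a single bond. Nothing breaks outright in this step: N5 stays attached to C6, and C9 stays attached to C1.

The azomethine imine `[CH2:6]=[N+:5](C)[N-:4]C(=O)OC` has a three-atom reacting chain of C6, N5 and N4. C6 is a methylene carbon with two hydrogens, double-bonded to N5. N5 carries the formal positive charge and a methyl group, and a single bond joins it to N4. N4 carries the formal negative charge and a methoxycarbonyl group, whose carbonyl carbon is attached directly to that nitrogen.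

The alkene `[CH2:1]=[CH:9]OC` is methyl vinyl ether, and its two ends differ. C9 bears one hydrogen and the methoxy group, attached through oxygen. C1 is the methylene end, with two hydrogens and no other group. The drawn pairing joins the methoxy-bearing C9 to the methylene carbon C6, and joins the methylene end C1 to the ester-bearing N4.

The product `COC(=O)[N:4]1[CH2:1][C@H:9](OC)[CH2:6][N:5]1C` contains a new five-membered ring of N4, N5, C6, C9 and C1, with both formal charges gone. The two nitrogens sit next to each other in that ring, N4 bearing the methoxycarbonyl group and N5 the methyl group. C9 now bears the methoxy group and is drawn as a stereocentre with one defined configuration.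

Barriers from the separated molecules, in electronic energy, in the gas phase, on geometries optimised at B3LYP-D3(BJ)/def2-SVP. This step's barrier reads 6.1 kcal/mol at B3LYP-D3(BJ)/def2-SVP and 10.9 kcal/mol at B3LYP-D3(BJ)/def2-TZVP, a move by +4.8 kcal/mol. That move has a median of +4.2 kcal/mol in its class (95 steps computed alike) and runs from +3.5 kcal/mol to +5.0 kcal/mol in eight of ten: this step lies inside that span. The barrier at B3LYP-D3(BJ)/def2-SVP with the class's median added came within 0.8 kcal/mol of the barrier at B3LYP-D3(BJ)/def2-TZVP in eight of ten or more of these steps: allow for as much on a next step of the class. Tried on this step: 10.3 kcal/mol expected, 10.9 kcal/mol found at B3LYP-D3(BJ)/def2-TZVP: off by 0.6 kcal/mol, inside the allowance.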